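I begin at the reactant end, with the ring exactly as drawn. The reaction is `C[C:2]1(C)[CH:6]=[C:4](c2ccc(Br)cc2)[CH:9]=[CH:1][S:3]1>>C[C:2](C)=[CH:6]/[C:4](c1ccc(Br)cc1)=[CH:9]\[CH:1]=[S:3]`. I read the left side. The ring has six members: five carbons and one sulfur. S3 is bonded to C2 and to C1. C2 is the saturated ring carbon, and it carries two methyl groups. C6 links C2 to C4, and C9 links C4 to C1. C6, C9 and C1 each carry one hydrogen. C4 carries the bromophenyl group. The two ring double bonds are C6-C4 and C9-C1.

As drawn, from left to right, this step is a six-electron ring opening of a 2H-thiopyran, in which the bond from sulfur to the saturated ring carbon breaks, to an open-chain thiocarbonyl compound with a cis middle double bond.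

Now I read the right side. S3-C2 breaks, so the ring is gone. No new bond forms. S3-C1 rises to a double bond. C2-C6 rises to a double bond. C4-C9 rises to a double bond. C6-C4 drops to a single bond. C9-C1 drops to a single bond. That leaves S3 as the thiocarbonyl sulfur on C1, at one end of the chain. C2 stands at the other end with its two methyl groups. C4 keeps the bromophenyl group in the middle. That is my reading of the drawing, and I commit to it.

Now I need energies and bond orders. Unless something else is named, an energy here is an electronic energy at B3LYP-D3(BJ)/def2-SVP in the gas phase, and a barrier is counted from the minimum at the reactant end of the path. Bond orders are Wiberg bond orders in the IAO basis.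

I walk the path from the reactant end and watch S3-C2, the bond that breaks. At 5% of the stretch of the path in which the bonds change the electronic energy at B3LYP-D3(BJ)/def2-SVP in the gas phase is 6.1 kcal/mol above the minimum at the reactant end of the path, with S3-C2 at 2.03 Å (bond order 0.88).

Where along the way is S3-C2 halfway through its change? S3-C2 is half changed at 50% of the stretch of the path in which the bonds change.

Where does the transition state lie? The transition state lies at 68% of that stretch.

How far has the bond change come there? Judged by how far the bond change has come at the transition state, 74% (under 40% early, over 60% late), the transition state is late; the per cent of the stretch says where it lies on the way, which is another measure.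

How high is the barrier? The climb comes out as a barrier in electronic energy above the minimum at the reactant end of the path at B3LYP-D3(BJ)/def2-SVP in the gas phase that comes to 22.8 kcal/mol. Beside it stands a barrier in electronic energy above the minimum at the reactant end of the path at ωB97M-V/def2-TZVP//B3LYP-D3(BJ)/def2-SVP in the gas phase that comes to 31.3 kcal/mol. The path has a single stage.

Back to S3-C2 now, the bond I have watched all along. At 76% of the stretch of the path in which the bonds change the electronic energy at B3LYP-D3(BJ)/def2-SVP in the gas phase is 22.6 kcal/mol above the minimum at the reactant end of the path, with S3-C2 at 2.71 Å (bond order 0.19). The point at 76% of that stretch is not the path's end: its energy stands 6.8 kcal/mol above the minimum at the product end of the path. The calculation puts the step at a reaction energy in electronic energy between the minima at the two ends of the path at B3LYP-D3(BJ)/def2-SVP in the gas phase that comes to 15.8 kcal/mol.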